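Which bonds have to be broken here, and which have to be made? Take the reaction as drawn: `CCC(=O)[C:4]1=[CH:8][CH2:9][C:7](=[O:1])[C@@H:2]1C>>CCC(=O)/[C:4]([CH:8]=[CH2:9])=[CH:2]\C.[C-:7]#[O+:1]`. As drawn, from left to right, this step is a cheletropic loss of carbon monoxide from a cyclic ketone to a diene.

Start with what breaks. Two bonds break, C9-C7 and C2-C7, and both of them end at one atom, C7. And what forms? Look for a pair of atoms that starts apart and ends bonded, and you find none in this step. What you find is a change of order along the atoms that remain. C9-C8 rises to a double bond. C4-C2 rises to a double bond. C8-C4 drops to a single bond. C7-O1 rises to a triple bond.

What are the molecules? The reactant, `CCC(=O)[C:4]1=[CH:8][CH2:9][C:7](=[O:1])[C@@H:2]1C`, is a five-membered ring made of C4, C8, C9, C7 and C2. It holds a double bond between C4 and C8 and a ketone at C7, with O1 as its oxygen. Once C7 has left with O1, you have two products. One is carbon monoxide, `[C-]#[O+]`. The other is the diene `[CH2:9]=[CH:8]/[C:4](=[CH:2]/C)C(=O)CC`, an open chain that runs C9, C8, C4, C2.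

What sits at these atoms? C7 bears no hydrogen: its three neighbours are O1, C9 and C2. C9 is a methylene group in the ring, between C7 and C8, and in the diene it is a methylene end. C8 bears one hydrogen on both sides of the reaction. C2 bears a methyl group and one hydrogen, and it is a stereocentre as drawn; in the diene it keeps the methyl group and the hydrogen and stands at the other end of the chain. C4 bears no hydrogen. It carries the propanoyl group, whose carbonyl carbon is bonded directly to C4. That group, with its ethyl chain and its own ketone, is drawn alike in the reactant and in the diene.

Energies are electronic, at B3LYP-D3(BJ)/def2-SVP in the gas phase, counted from the minimum at the reactant end of the path; how far a bond has come means the share made of its change in Wiberg bond order between the path's two ends. This step's barrier is 52.4 kcal/mol and its reaction energy +30.2 kcal/mol. The saddle point has C9-C7 at 2.22 Å (bond order 0.34) and C2-C7 at 2.05 Å (bond order 0.44). On the mean the two breaking bonds have come 59% of their way at the saddle point; the 333 steps of its class computed alike show a median of 58%, eight of ten between 56% and 60%: this step lies at the upper edge of that span, within a point of its end. Cut in two at their median reaction energy, +28.4 kcal/mol, these steps stand so: the less uphill half has its saddle points at a median of 57%, the other half at 58%: within a point of each other: in this class the two halves do not part; this step is of the more uphill half. Three classes, computed alike and ordered by their median reaction energies, each with that median and, behind it, the median of how far the bonds have come at its saddle points: an intramolecular Diels-Alder reaction, 166 steps: -36.3 kcal/mol, 35%; a transfer of two hydrogens from an amine borane to an imine, 36 steps: -19.1 kcal/mol, 38%; this step's class, 333 steps: +28.4 kcal/mol, 58%. Eight of ten or more of the steps of this step's class keep within 2 points of its median; allow for as much on a next step of the class.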